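The reactant `O=C[c:3]1[n:4][cH:5][cH:7][o:1]1` is a five-membered ring in which O1, C3, N4, C5 and C7 follow one another, and C7 is joined back to O1. C3 lies between the ring oxygen and the ring nitrogen and bears a formyl group outside the ring; C5 and C7 each bear one hydrogen. The product `O=C[C:3](=[O:1])[N:4]1[CH:5]=[CH:7]1` holds a three-membered ring of N4, C5 and C7, and C3 has turned into a carbonyl carbon that links the formyl group to N4. The labelled equation is `O=C[c:3]1[n:4][cH:5][cH:7][o:1]1>>O=C[C:3]([N:4]1[CH:5]=[CH:7]1)=[O:1]`. Two changes can be read off the drawings. N4-C7 forms, which closes the small ring. C7-O1 breaks, which opens the five-membered ring and leaves O1 bonded to C3 alone. C3 keeps its formyl group, and N4 stays bonded to C3 and to C5. At the saddle point the reacting atoms form a ring of four atoms.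

The saddle point and the minima on both sides were optimised at B3LYP-D3(BJ)/def2-SVP; each other level enters as a single point on those structures. How high is the barrier at the level of the geometries? What do the two other levels give for it, and for the reaction energy? By how much does the barrier move when the level is changed?

As the convention for what comes next, the level is B3LYP-D3(BJ)/def2-SVP in the gas phase and the energies are given in electronic energy, unless something else is named; a barrier is counted from the minimum at the reactant end of the path. For the passage over the four-membered arrangement the calculation gives a barrier of 95.6 kcal/mol in electronic energy above the minimum at the reactant end of the path at B3LYP-D3(BJ)/def2-SVP in the gas phase. The second level gives a barrier of 96.0 kcal/mol in electronic energy above the minimum at the reactant end of the path at B3LYP/def2-SVP//B3LYP-D3(BJ)/def2-SVP in the gas phase. The third level gives a barrier of 99.5 kcal/mol in electronic energy above the minimum at the reactant end of the path at M06-2X/def2-TZVP//B3LYP-D3(BJ)/def2-SVP in the gas phase.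

Now the reaction energies, in the same order of levels. From the optimised minima the calculation gives a reaction energy in electronic energy between the minima at the two ends of the path at B3LYP-D3(BJ)/def2-SVP in the gas phase that comes to 81.5 kcal/mol. The second level gives a reaction energy in electronic energy between the minima at the two ends of the path at B3LYP/def2-SVP//B3LYP-D3(BJ)/def2-SVP in the gas phase that comes to 81.6 kcal/mol. The third level gives a reaction energy in electronic energy between the minima at the two ends of the path at M06-2X/def2-TZVP//B3LYP-D3(BJ)/def2-SVP in the gas phase that comes to 78.3 kcal/mol.

The shifts of the barrier against the level of the geometries remain. For the second level, in electronic energy in the gas phase, the change from B3LYP-D3(BJ)/def2-SVP to B3LYP/def2-SVP//B3LYP-D3(BJ)/def2-SVP moves the barrier, counted from the minimum at the reactant end of the path, by 0.4 kcal/mol, which counts as about the same. For the third level, in electronic energy in the gas phase, the change from B3LYP-D3(BJ)/def2-SVP to M06-2X/def2-TZVP//B3LYP-D3(BJ)/def2-SVP raises the barrier, counted from the minimum at the reactant end of the path, by 3.8 kcal/mol.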